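On seeing the structures, the forecaster thought first of the two fluorine atoms on the carbene carbon. The drawing is `F[C:1][F:4].CC[C:7]#[C:8]C1CCC1>>CC[C:7]1=[C:8](C2CCC2)[C@:1]1(F)[F:4]`. The step drawn here, read from left to right, is an addition of a singlet carbene to an alkyne (a cyclopropene forms). Partner A is `F[C:1][F:4]`, which bears C1 and F4, and partner B is `CC[C:7]#[C:8]C1CCC1`, which bears C7 and C8.

In the drawing, C1 carries both fluorine atoms and keeps them. C7 bears an ethyl group and C8 bears a cyclobutyl ring. C1-C7 and C1-C8 form in this step, and C7-C8 drops to a double bond. The drawing marks no bond that breaks. The product has a three-membered ring with a double bond in it, and the ethyl group and the cyclobutyl ring stay on the two doubly bonded carbons.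

The forecaster reasoned that lone pairs on the fluorine atoms would feed the empty p orbital on C1. It concluded that this carbene would be much less reactive than one without such atoms. It expected an alkyne to be a poorer partner than an alkene, with its pi electrons held more tightly. The forecaster concluded that a real barrier should stand above the complex of the two partners.

For the approach, the forecaster pictured an unsymmetrical one. It reasoned that the empty orbital on C1 would lean toward one alkyne carbon first and that the filled orbital would engage the other one later. It argued that the cyclobutyl ring on C8 would steer the carbene toward C7. C1-C7 should therefore be the shorter distance at the transition state, with C1-C8 trailing. Both distances were expected to stand well beyond those of the final ring bonds. The forecaster reasoned that a step with no bond to break should run strongly downhill. It expected the triple bond to stretch only slightly and the transition state to lie early on the path.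

Turning to the computed route, the path has a single stage, and the saddle point on it has a single imaginary frequency of 370i cm-1. Before any energy, one convention: unless something else is named, an energy here is an electronic energy at ωB97M-V/def2-TZVP on geometries from B3LYP-D3(BJ)/def2-SVP in the gas phase, and a barrier is counted from the complex of the two partners. The climb to that saddle point comes out as a 9.9 kcal/mol barrier in electronic energy above the complex of the two partners at ωB97M-V/def2-TZVP//B3LYP-D3(BJ)/def2-SVP in the gas phase. The blind forecast of 12.0 kcal/mol for the barrier in electronic energy above the complex of the two partners at ωB97M-V/def2-TZVP//B3LYP-D3(BJ)/def2-SVP in the gas phase was 2.1 kcal/mol too high. Carrying on to the product, the calculation gives a reaction energy of -47.6 kcal/mol in electronic energy between the minima at the two ends of the path at ωB97M-V/def2-TZVP//B3LYP-D3(BJ)/def2-SVP in the gas phase.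

Now the geometry at the saddle point. The bond to the carbon with the ethyl group shows up as a C1-C7 distance of 1.97 Å at the transition state. The forecast of 2.25 Å for C1-C7 was 0.28 Å too long. On the cyclobutyl side, the optimised structure has a C1-C8 distance of 2.47 Å. The forecast of 2.55 Å for C1-C8 was 0.08 Å too long, which counts as a hit. Where the path ends, the ring has a C1-C7 distance of 1.45 Å at the product end of the path and a C1-C8 distance of 1.45 Å.

Next comes the motion that carries the molecule over the saddle point. C1-C7 makes up 82% of the stretching of the two forming bonds in the imaginary mode, and C1-C8 makes up 18% of the stretching of the two forming bonds in the imaginary mode.

Then the orbitals of the two partners. The frontier levels of partner B are the HOMO of partner B at -6.7 eV at B3LYP-D3(BJ)/def2-SVP and the LUMO of partner B at 1.0 eV at B3LYP-D3(BJ)/def2-SVP. Those of partner A are the HOMO of partner A at -8.2 eV at B3LYP-D3(BJ)/def2-SVP and the LUMO of partner A at -2.4 eV at B3LYP-D3(BJ)/def2-SVP. The gap from the HOMO of partner B to the LUMO of partner A at B3LYP-D3(BJ)/def2-SVP, 4.3 eV, is smaller than the gap from the HOMO of partner A to the LUMO of partner B at B3LYP-D3(BJ)/def2-SVP, 9.3 eV.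

Charge is the next thing to check, and here bond orders are Wiberg bond orders in the IAO basis and charges are IAO charges, at B3LYP-D3(BJ)/def2-SVP. Partner B has given up 0.17 e of charge at the transition state, and partner A has taken up 0.17 e of charge at the transition state.

Back at the bonds themselves, the saddle point has C1-C7 with a bond order of 0.40 at the transition state and C1-C8 with a bond order of 0.31. The old triple bond appears as C7-C8 with a bond order of 2.38, and one of the carbon-fluorine bonds as C1-F4 with a bond order of 1.04. C1-C7 has covered 37% of the way to its product bond order, and C1-C8 has covered 28% of the way to its product bond order. The two forming bonds have made 33% of their change in bond order on average, with a synchronicity of 0.87 at the transition state. The blind forecast that the transition state would be early holds: this is an early transition state.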